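`CC(C)(CN)[CH2:5][CH:4]=O`

Two bonds to hydrogen have to break, C5-H5 and C4-H4, and one new bond, H5-H4, forms between the two hydrogen atoms that are set free. The reactant is `CC(C)(CN)[CH2:5][CH:4]=O`. H4 is the hydrogen on the carbonyl carbon C4, and H5 is one of the hydrogens on the neighbouring carbon C5.

What is left of the carbon chain once both hydrogens have gone? C5-C4 rises to a double bond, and C4 keeps its double bond to oxygen. The products are `CC(C)(CN)[CH:5]=[C:4]=O` and `[H][H]`. The quaternary carbon, its two methyl groups and the aminomethyl arm are drawn the same on both sides of the arrow.

What shape does the saddle point take? H4, C4, C5 and H5 are the reacting atoms, and at the saddle point they form a ring of four atoms.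

How high does such a ring lie above the aldehyde? An energy needs a convention, and what follows is electronic energy at B3LYP-D3(BJ)/def2-SVP in the gas phase wherever nothing else is named, with each barrier counted from the minimum at the reactant end of the path. The optimised saddle point stands at a barrier in electronic energy above the minimum at the reactant end of the path at B3LYP-D3(BJ)/def2-SVP in the gas phase that comes to 83.6 kcal/mol. Across the step as a whole, the calculation finds a reaction energy of 32.8 kcal/mol in electronic energy between the minima at the two ends of the path at B3LYP-D3(BJ)/def2-SVP in the gas phase.

What does the barrier come to at the other levels, each taken as a single point on the saddle point and the minima already found? The level that carries the same name apart from its dispersion term yields a barrier in electronic energy above the minimum at the reactant end of the path at B3LYP/def2-SVP//B3LYP-D3(BJ)/def2-SVP in the gas phase that comes to 83.8 kcal/mol. As for the shift, in electronic energy in the gas phase, the change from B3LYP-D3(BJ)/def2-SVP to B3LYP/def2-SVP//B3LYP-D3(BJ)/def2-SVP moves the barrier, counted from the minimum at the reactant end of the path, by 0.2 kcal/mol, which counts as about the same.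

Next in line is a level with another name and another basis set, and its result is a barrier in electronic energy above the minimum at the reactant end of the path at M06-2X/def2-TZVP//B3LYP-D3(BJ)/def2-SVP in the gas phase that comes to 87.3 kcal/mol. Set against the starting level, in electronic energy in the gas phase, the change from B3LYP-D3(BJ)/def2-SVP to M06-2X/def2-TZVP//B3LYP-D3(BJ)/def2-SVP raises the barrier, counted from the minimum at the reactant end of the path, by 3.7 kcal/mol. For the products it returns a reaction energy of 32.0 kcal/mol in electronic energy between the minima at the two ends of the path at M06-2X/def2-TZVP//B3LYP-D3(BJ)/def2-SVP in the gas phase.

One level remains, and for the four-atom ring it reports a barrier in electronic energy above the minimum at the reactant end of the path at ωB97M-V/def2-TZVP//B3LYP-D3(BJ)/def2-SVP in the gas phase that comes to 86.7 kcal/mol. The step from end to end comes out as a reaction energy of 33.1 kcal/mol in electronic energy between the minima at the two ends of the path at ωB97M-V/def2-TZVP//B3LYP-D3(BJ)/def2-SVP in the gas phase. For the barrier, in electronic energy in the gas phase, the change from B3LYP-D3(BJ)/def2-SVP to ωB97M-V/def2-TZVP//B3LYP-D3(BJ)/def2-SVP raises the barrier, counted from the minimum at the reactant end of the path, by 3.2 kcal/mol.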